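Let us put the step on the board before anything else: `[H]/[O+]=[C-:9]/[C:2](=[CH:8]\[OH:3])[CH3:4]>>O[C:9]#[C:2][CH:8]([OH:3])[CH3:4]`. The forecaster thought at once of a carbene becoming an alkyne in one motion.

We read the drawing together, left to right. C9 carries an oxygen and is joined to C2. C2 holds the methyl carbon C4 and a double bond to C8, and C8 carries the hydroxyl oxygen O3. On the right, C4 stands on C8, C9 and C2 are drawn with a triple bond, and O3 is still on C8. The heavy atoms are the same on both sides, and the methyl carbon is the one that changes its neighbour. So C8-C4 forms, C4-C2 breaks, and C8-C2 drops to a single bond, as does the bond drawn double between C9 and its oxygen.

The forecaster pictured C9 with a lone pair and an empty orbital. It reasoned that the empty orbital would draw in the pi electrons of the double bond between C2 and C8. That flow should leave positive character on C8, and the hydroxyl there should stabilise it through its lone pairs. The methyl group would then shift to C8 with its bonding pair, and the lone pair on C9 would drop into the orbital vacated on C2. Everything was thought to happen in one motion, with the methyl bridging C2 and C8. The C9-C2 bond was thought to contract in that same motion.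

How hard should that be? The forecaster argued that migration to a centre other than the carbene carbon would demand a larger electronic reorganisation. It reasoned that the hydroxyl on C9 should also dampen the electrophilicity of the carbene by donating into the empty orbital. The forecaster concluded that both effects would raise the barrier above those of the most facile carbene rearrangements. The forecaster inferred that a bridging methyl shift should look roughly symmetric in its two carbon distances. The forecaster assumed that C8-C4 would be the longer of the two stretched bonds at the saddle point. The forecaster judged that the saddle point would be central.

We start with the bond that is lost. The calculation begins with C4-C2 measuring 1.50 Å at the reactant end of the path. On the way over we meet C4-C2 measuring 1.81 Å at the transition state, and the forecast of 1.95 Å for C4-C2 came out 0.14 Å too long, which counts as a hit.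

The new bond is next, with C8-C4 measuring 1.53 Å at the product end of the path. Its partner value is C8-C4 measuring 1.93 Å at the transition state. The forecast of 2.05 Å for C8-C4 came out 0.12 Å too long, which counts as a hit. Side by side, C4-C2 at the transition state, 1.81 Å, is shorter than C8-C4, 1.93 Å.

We turn now to bond orders. By bond order is meant the Wiberg bond order in the IAO basis, by charge the IAO charge, at B3LYP-D3(BJ)/def2-SVP. For the two bonds that carry the methyl carbon, the optimised structure has C8-C4 with a bond order of 0.48 at the transition state and C4-C2 with a bond order of 0.50. The remaining three stand at C9-C2 with a bond order of 1.87, C8-C2 with a bond order of 1.23 and C8-O3 with a bond order of 1.12.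

Put as progress, C8-C4 stands at 48% of its change in bond order, and C4-C2 stands at 52% of its change in bond order. On average the two forming and breaking bonds stand at 50% of their change in bond order. C4-C2 and C8-C4 are about equally far along at the transition state, with a synchronicity of 0.96 at the transition state. Along the reaction coordinate, the path runs in one stage. On the look of the saddle point, the blind forecast that the transition state would be central holds: the saddle point is central.

Now the energies. The level is ωB97M-V/def2-TZVP//B3LYP-D3(BJ)/def2-SVP in the gas phase and the energies are given in electronic energy, unless something else is named; a barrier is counted from the minimum at the reactant end of the path. For the step as a whole the calculation has a reaction energy of -0.1 kcal/mol in electronic energy between the minima at the two ends of the path at ωB97M-V/def2-TZVP//B3LYP-D3(BJ)/def2-SVP in the gas phase.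

That leaves the height of the climb. Keeping the structures of the saddle point and of the minima on both sides as B3LYP-D3(BJ)/def2-SVP gave them, the barrier in electronic energy above the minimum at the reactant end of the path in the gas phase is 62.7 kcal/mol at B3LYP-D3(BJ)/def2-SVP, 57.9 kcal/mol at M06-2X/def2-TZVP and 59.8 kcal/mol at ωB97M-V/def2-TZVP. The blind forecast of 27.0 kcal/mol for the barrier in electronic energy above the minimum at the reactant end of the path at ωB97M-V/def2-TZVP//B3LYP-D3(BJ)/def2-SVP in the gas phase came out 32.8 kcal/mol too low.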